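Look at the reactant, `OC[C@H:6]([CH2:1][CH:9]=[CH2:5])[CH:8]=[CH2:3]`, and ask what sits on the reacting carbons. C6 is a saturated carbon that carries three carbon groups: a hydroxymethyl group, the vinyl group made of C8 and C3, and the allyl arm that runs through C1 and C9 out to C5. C3 and C5 are plain methylene ends of terminal alkenes. The oxygen is one carbon removed from C6 and is bonded to none of the reacting atoms.

Which bonds must change to reach `OC/[CH:6]=[CH:8]/[CH2:3][CH2:5][CH:9]=[CH2:1]`? C5-C3 forms. C1-C6 breaks. C9-C1 rises to a double bond, and C6-C8 rises to a double bond. C5-C9 drops to a single bond, and C8-C3 drops to a single bond. At the transition state the reacting atoms form a ring of six, and its shape is a chair.

What would you say with only these drawings in front of you? The forecaster reasoned that a diene with no activating group should rearrange through a single saddle, without an intermediate on the way. It thought that the hydroxymethyl group, as an alkyl-type group, could slightly stabilise whatever character develops at C6 as its bond to C1 gives way. The forecaster therefore expected the breaking to come a little before the forming. It judged that the asymmetry should be slight, so that the transition state would sit in the middle of the path. The forecaster expected the barrier to be that of an ordinary substituted chair rearrangement of this type.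

Now walk the path with me. Two conventions come in here. On energies, what follows is electronic energy at B3LYP-D3(BJ)/def2-SVP in the gas phase wherever nothing else is named, with each barrier counted from the minimum at the reactant end of the path. On the electronic measures, the charges are IAO charges and the bond orders are of Wiberg's kind, in the IAO basis.

Where do the two methylene ends stand near the start, and what does the bond at C6 look like there? In the calculation, 4% into the stretch of the path in which the bonds change, the electronic energy at B3LYP-D3(BJ)/def2-SVP in the gas phase stands at 12.0 kcal/mol above the minimum at the reactant end of the path; C5-C3 is 2.61 Å long (bond order 0.05), C1-C6 is 1.60 Å long (0.92).

Now go to the other end and look at the same two pairs of atoms. 97% into that stretch the energy stands at 12.2 kcal/mol; C5-C3 is 1.59 Å long (bond order 0.94), C1-C6 is 2.56 Å long (0.06).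

How high is the top between these two points? The optimised saddle point gives a barrier of 32.8 kcal/mol in electronic energy above the minimum at the reactant end of the path at B3LYP-D3(BJ)/def2-SVP in the gas phase. On the same geometry, the second level yields a barrier of 38.6 kcal/mol in electronic energy above the minimum at the reactant end of the path at ωB97M-V/def2-TZVP//B3LYP-D3(BJ)/def2-SVP in the gas phase. As for the height, the blind forecast of 33.0 kcal/mol for the barrier in electronic energy above the minimum at the reactant end of the path at B3LYP-D3(BJ)/def2-SVP in the gas phase was 0.2 kcal/mol too high, which counts as a hit.

Where on the path does the top lie? The blind forecast that the transition state would be central holds: judged by how far the bond changes have come, the transition state is central.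

Is there any resting place along the way? On the form of the profile, the forecast that the path would run in one stage holds: the path runs in one stage.

And which of the two sigma bonds moves first? Concerning the sequence, the forecast that C1-C6 would change before C5-C3 along the path stays open: the calculation does not settle it.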